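How do these two ketenes join, which bonds change on the way, and how high is the climb?

Let us begin with the drawing itself, `O=[C:1]=[CH:4]F.CC(C(C)C)=[C:3]=[O:2]>>C/C(C(C)C)=[C:3]1\[C@H:4](F)[C:1](=O)[O:2]1`. In one ketene C4 carries a fluorine and a hydrogen, and its neighbour C1 is the central ketene carbon with its oxygen. In the other ketene C3 is the central carbon, bonded to O2 on one side and on the other to a carbon bearing a methyl and an isopropyl group. The drawn product holds a four-membered ring of three carbons and one oxygen, with an exocyclic double bond to the carbon that bears those two alkyl groups. Two bonds form: C4-C3 is a new bond, and C1-O2 is a new bond. C4-C1 drops to a single bond, and C3-O2 drops to a single bond as well.

As drawn, from left to right, this step is a [2+2] cycloaddition of two ketenes to a 4-alkylidene beta-lactone (the diketene type).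

A forecaster with only these structures in hand would reason as follows. The forecaster reasoned that the terminal carbon of a ketene was its nucleophilic end and that the central carbon of the partner was its electrophilic site. The natural first contact would therefore be C4 reaching toward C3. The forecaster reasoned that the fluorine on C4 and the methyl and isopropyl groups on the partner would slow that contact. Fluorine was also thought to make C1 strongly electrophilic, so the ring should close readily once charge began to build on O2. It expected C4-C3 formation to lead at the transition state, with C1-O2 still long. The closure at O2 would then come in a second downhill phase with no separate intermediate, and the path should run in two stages through a single transition state. The forecaster judged that a saddle point with one bond partly made and the other barely begun would lie centrally between the two ends. The alkyl groups were expected to work against the help of the fluorine at C1, and the barrier would reflect that contest.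

Now let us follow the atoms along the path. Before any height is named, here is the convention: barriers are counted from the complex of the two partners; unless something else is named they are given in electronic energy, in the gas phase, at B3LYP-D3(BJ)/def2-SVP. Likewise, bond orders are Wiberg bond orders in the IAO basis. The atoms to watch are C4 with C3 and C1 with O2, and at 3% of the stretch of the path in which the bonds change the electronic energy at B3LYP-D3(BJ)/def2-SVP in the gas phase is 10.9 kcal/mol above the complex of the two partners, with C4-C3 at 2.46 Å (bond order 0.07), C1-O2 at 2.46 Å (0.04).

Where does the transition state lie along this stretch? The transition state lies at 29% of the stretch of the path in which the bonds change. The climb to that saddle point comes to a barrier of 17.8 kcal/mol in electronic energy above the complex of the two partners at B3LYP-D3(BJ)/def2-SVP in the gas phase. Beside it stands a barrier of 17.8 kcal/mol in electronic energy above the complex of the two partners at ωB97M-V/def2-TZVP//B3LYP-D3(BJ)/def2-SVP in the gas phase. For the height, the blind forecast of 24.0 kcal/mol for the barrier in electronic energy above the complex of the two partners at B3LYP-D3(BJ)/def2-SVP in the gas phase was 6.2 kcal/mol too high. The blind forecast that the transition state would be central does not hold: judged by how far the bond changes have come, the transition state is early. At the transition state, C4-C3 is further along than C1-O2.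

Do the two bonds change at one moment, or does one run in front of the other? Each new bond has its own mark on the stretch: C4-C3 is half changed at 37% of the stretch of the path in which the bonds change, and C1-O2 is half changed at 54% of that stretch. Concerning the sequence, the blind forecast that C4-C3 would change before C1-O2 along the path holds: along the path C1-O2 lags behind C4-C3. What do the two bonds look like in the middle of the stretch? At 50% of the stretch of the path in which the bonds change the electronic energy at B3LYP-D3(BJ)/def2-SVP in the gas phase is 8.6 kcal/mol above the complex of the two partners, with C4-C3 at 1.77 Å (bond order 0.70), C1-O2 at 1.90 Å (0.45). The shape of the path is the next matter: the blind forecast that the path would run in two stages does not hold: the path has a single stage.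

Past the saddle point, the same two bonds are worth one more look, and at 99% of the stretch of the path in which the bonds change the electronic energy at B3LYP-D3(BJ)/def2-SVP in the gas phase is 23.5 kcal/mol below the complex of the two partners, with C4-C3 at 1.53 Å (bond order 0.95), C1-O2 at 1.41 Å (0.94). The point at 99% of that stretch is not the path's end: its energy stands 13.6 kcal/mol above the minimum at the product end of the path. The step has a -37.1 kcal/mol reaction energy in electronic energy between the minima at the two ends of the path at B3LYP-D3(BJ)/def2-SVP in the gas phase.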